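A: Take `CC(=O)OC[C@:9](C(C)C)([C:8](=[O:6])[O-:2])[N+:5](=O)[O-]>>CC(=O)OC[C:9](C(C)C)=[N+:5]([O-])[O-].[C:8](=[O:6])=[O:2]`. C9 carries four groups: the carboxylate carbon C8, the nitro nitrogen N5, an isopropyl group and an acetoxymethyl group. C8 bears O6, drawn with a double bond, and O2, drawn with the negative charge. N5 bears the formal positive charge.

B: And what does the drawing ask to change?

A: As drawn, from left to right, this step is a loss of carbon dioxide from a nitroacetate anion.

B: Then go through the bonds.

A: One bond breaks, C8-C9. On the departing carbon, O2-C8 rises to a double bond. On the other fragment, C9-N5 rises to a double bond, and N5 now carries two negatively charged oxygens.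

B: Two questions, then. How far has C8-C9 stretched at the saddle point, and where does it stand between reactant and products?

A: The optimised structures show C8-C9 measuring 1.60 Å at the reactant end of the path and C8-C9 measuring 2.28 Å at the transition state. Charges are IAO charges and bond orders are Wiberg bond orders in the IAO basis, at B3LYP-D3(BJ)/ma-def2-SVP (with p functions on hydrogen). C8-C9 stands at 72% of its change in bond order at the transition state. Around that bond the calculation has C9-N5 with a bond order of 1.21, O2-C8 with a bond order of 1.78 and C8-O6 with a bond order of 1.79.

B: So where does that place the saddle point?

A: This is a late transition state.

B: Does anything lie between the two ends of the path?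

A: The path runs in one stage.

B: Which of the two carbons takes up the electrons of the breaking bond?

A: Start with C9 with a charge of 0.01 e at the reactant end of the path and C8 with a charge of 0.52 e. Then come C9 with a charge of -0.08 e at the transition state and C8 with a charge of 0.62 e.

B: How high is the climb to that point?

A: Here the level is ωB97M-V/def2-TZVP//B3LYP-D3(BJ)/ma-def2-SVP (with p functions on hydrogen) in a conductor-like polarizable continuum model of water, energies are told in electronic energy and a barrier is measured from the reactant at its lowest located minimum, save where something else is named; the geometries were optimised in that medium too. The climb comes out as a barrier of 15.5 kcal/mol at ωB97M-V/def2-TZVP//B3LYP-D3(BJ)/ma-def2-SVP (with p functions on hydrogen) in a conductor-like polarizable continuum model of water, in electronic energy, above the reactant at its lowest located minimum.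

B: And where does the step end, once the carbon dioxide has separated?

A: The calculation closes the step with a reaction energy of 12.4 kcal/mol at ωB97M-V/def2-TZVP//B3LYP-D3(BJ)/ma-def2-SVP (with p functions on hydrogen) in a conductor-like polarizable continuum model of water, in electronic energy, between the separate, relaxed molecules of the two sides.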